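The bonds to be made and broken lie between the labelled atoms of this reaction: `COC/[C:4](C)=[S+:1]/[O-:5].FC(F)(F)[C:7]#[CH:6]>>COC[C@@:4]1(C)[S:1][O:5][CH:6]=[C:7]1C(F)(F)F`.

The step drawn here, read from left to right, is a 1,3-dipolar cycloaddition of a sulfine (a thiocarbonyl oxide) to an alkyne. This sulfine has two forms, and this step starts from the one with the larger group on carbon across from the oxygen; its barrier and reaction energy count from that form alone.

What does each molecule bring? In the sulfine, C4 is doubly bonded to S1, and S1 is bonded to O5; S1 carries a formal positive charge and O5 a formal negative one. C4 bears a methyl group and a methoxymethyl group. The alkyne is a terminal one: C6 bears a hydrogen, and C7 bears the trifluoromethyl group.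

Which new bonds appear? Two bonds form. C4-C7 joins the sulfine carbon to the alkyne carbon with the trifluoromethyl group, and O5-C6 joins the oxygen to the alkyne carbon with the hydrogen.

What becomes of the multiple bonds? Neither is cut outright. C4-S1 drops to a single bond, and C7-C6 goes from a triple to a double bond.

What does the product look like? It is a five-membered ring with sulfur and oxygen as neighbours, and it carries no formal charges. C4 holds four different groups, and the drawing gives it one configuration.

One level serves throughout, B3LYP-D3(BJ)/def2-SVP, and the energies are electronic; as its zero a barrier has the separated molecules; the structures are the gas-phase ones throughout, and a solvent model is laid on them in single-point calculations. For this step the calculation gives a barrier of 8.2 kcal/mol in the gas phase and of 10.3 kcal/mol in a conductor-like polarizable continuum model of toluene, and the shift is +2.1 kcal/mol. Looking at all 695 counted steps of this class, this change of medium moves the barrier by +1.7 kcal/mol in the median; +0.9 kcal/mol to +2.3 kcal/mol covers eight of ten steps; this step belongs to those counted and lies within that span. For a further step that belongs to this class, add 1.7 kcal/mol to its barrier in the gas phase to estimate the one in the conductor-like model of toluene, the margin being 0.8 kcal/mol, the farthest that the span runs from its median; what the margin covers is the shift's spread among the counted steps, not a model's error. This step's barrier by the rule is 8.2 kcal/mol plus 1.7 kcal/mol, which is 9.9 kcal/mol; in the conductor-like model of toluene the calculation finds 10.3 kcal/mol, and that leaves 0.4 kcal/mol, inside the margin; without the 1.7 kcal/mol of the rule the gap is 2.1 kcal/mol. The def2-SVP basis is too small for the bonds of oxidised sulfur. B3LYP-D3(BJ)/def2-SVP puts this step's gas-phase barrier too low: on the same geometries ωB97M-V/def2-TZVP gives 19.5 kcal/mol.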